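In `c1cc(/[C:9](=[CH:6]\COC[CH:8]=[CH2:2])[CH:3]=[CH2:5])ccn1>>c1cc([C:9]2=[CH:3][CH2:5][CH2:2][C@@H:8]3COC[C@@H:6]32)ccn1`, a pyridine ring sits on C9, bound through the ring carbon opposite its nitrogen. C9 also has a double bond to C6 and a single bond to C3, and C3 carries a double bond to the terminal methylene carbon C5. C6 bears one hydrogen and a methylene group, and that methylene leads through the ether oxygen and a second methylene group to C8. C8 bears one hydrogen and a double bond to the terminal methylene carbon C2. The reactant is an open-chain ether with a pyridine ring on it: C6, C9, C3 and C5 hold two conjugated double bonds, and the lone C8-C2 double bond stands at the other end of the tether.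

Two bonds form: the new C6-C8 bond joins the carbons at the ends of the tether, and the new C5-C2 bond joins the two terminal carbons. C9-C3 rises to a double bond. C6-C9, C3-C5 and C8-C2 each drop to a single bond.

The product has a new six-membered carbon ring and a new five-membered ring that holds the ether oxygen. The rings share C6-C8, whose carbons each keep one hydrogen, C5 and C2 are now ring methylene groups, and C9 holds the pyridine ring at one end of the new double bond.

This reaction's class has a card (a summary in numbers, counted over reactions of one class), which rests on 53 reactions of our own computing; each is, as drawn, an intramolecular Diels-Alder reaction; they all start from a triene whose diene and alkene are joined by an ether tether; the card takes, of each reaction, the path that gives a cis ring fusion. The setting: electronic energy, ωB97M-V/def2-TZVP//B3LYP-D3(BJ)/def2-SVP, the gas phase; a barrier is measured from the minimum at the reactant end of the path. The card's barriers: median 22.0 kcal/mol; eight in ten from 20.1 kcal/mol to 26.0 kcal/mol. On its own members, one left out at a time, the card's estimate errs by 2.1 kcal/mol on the mean and stays within two kcal/mol for 68% of them. Made without this reaction, the estimate is 21.9 kcal/mol. This reaction's barrier from the calculation itself is 23.9 kcal/mol. That lies inside the span of the card's middle eight tenths. At 2.0 kcal/mol too low, the estimate's miss is about as large as the card's mean error of 2.1 kcal/mol. For the two forming bonds the card keeps two counts: one of the shorter and one of the longer in each reaction; at the saddle point, the card has the shorter forming bond (C5-C2 here) between 2.12 Å and 2.23 Å in eight of ten reactions and estimates 2.18 Å; calculated: 2.19 Å; the card has the longer forming bond (C6-C8 here) between 2.26 Å and 2.42 Å in eight of ten reactions and estimates 2.34 Å; calculated: 2.33 Å.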